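`C/[C:5](=[CH:8]/[C:1](C(F)(F)F)=[O:6])[O:2][C:9](=O)c1ccccc1F>>C[C:5](/[CH:8]=[C:1](/C(F)(F)F)[O:6][C:9](=O)c1ccccc1F)=[O:2]`

`C/[C:5](=[CH:8]/[C:1](C(F)(F)F)=[O:6])[O:2][C:9](=O)C1CC1>>C[C:5](/[CH:8]=[C:1](/C(F)(F)F)[O:6][C:9](=O)C1CC1)=[O:2]`

Read from left to right, both reactions drawn here are of one class: each is a 1,5-shift of an acyl group between the two oxygens of an enol ester of a 1,3-dicarbonyl compound.

The single change between the two structures is the group on C9: the 2-fluorophenyl member carries a benzene ring there, with a fluorine atom on the ring carbon next to the point of attachment, and the cyclopropyl member carries a three-membered carbon ring. The remainder of the two reactants is drawn alike. The reactant of each member is an enol ester. C5 bears a methyl group and the ester oxygen O2, and it stands in a double bond to C8. C8 is joined to C1, a ketone carbon that bears a trifluoromethyl group and the carbonyl oxygen O6. O2 is bonded to C9, which has a carbonyl oxygen of its own. In both members the new bond O6-C9 forms and O2-C9 breaks. In the same step C5-O2 rises to a double bond, O6-C1 drops to a single bond, C1-C8 rises to a double bond and C8-C5 drops to a single bond. The changed group sits directly on C9, an atom that gains one bond and loses another, and it stays bonded to C9 throughout. Each product is again an enol ester: C5 with O2 is now a methyl ketone, C8 and C1 share the double bond, and C1 holds the trifluoromethyl group and O6, which carries the acyl group of C9.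

All barriers here come from one level, B3LYP-D3(BJ)/def2-SVP, in the gas phase; for either member a barrier is the height above the reactant at its lowest located minimum; gaps of 1.0 kcal/mol or less are left uncalled; both kinds of energy are computed on one set of geometries, optimised at B3LYP-D3(BJ)/def2-SVP, with the harmonic frequencies from there; a free energy here means 298.15 K and an ideal gas at 1 atm for every molecule.

The 2-fluorophenyl member comes to a barrier of 13.8 kcal/mol in electronic energy, the cyclopropyl member to one of 14.8 kcal/mol: 1.0 kcal/mol apart, and so too close to call.

In free energy the barrier is 14.0 kcal/mol for the 2-fluorophenyl member and 15.1 kcal/mol for the cyclopropyl member: the 2-fluorophenyl member has the lower barrier, by 1.1 kcal/mol.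

Going from electronic energy to free energy, the barrier of the 2-fluorophenyl member moves by +0.2 kcal/mol, that of the cyclopropyl member by +0.3 kcal/mol; the cyclopropyl member's barrier less the 2-fluorophenyl member's makes a gap of +1.0 kcal/mol before the change and of +1.1 kcal/mol after, a move of 0.1 kcal/mol.

With 311 pairs of 235 reactions of this class counted, a gap moves by 0.4 kcal/mol in the median where a barrier moves by 0.6 kcal/mol (sizes alone), and by 0.7 kcal/mol or less in eight pairs of ten; of the 175 pairs whose gap is called in electronic energy, the order in free energy is the same in 148, the reverse in none and too close to call in 27; the count takes in this pair too.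

As for a further pair of this class, the gap in electronic energy carries over to free energy as it is, within 0.7 kcal/mol in eight cases of ten; a barrier by itself moves by 0.6 kcal/mol in the median, more than a gap (0.4 kcal/mol) but less than twice as far; how true the harmonic treatment is lies outside these numbers.

Here the gap moves by 0.1 kcal/mol, which is within the allowance of 0.7 kcal/mol; and an order that cannot be called in electronic energy is called in free energy: the lower barrier is the 2-fluorophenyl member's.

How often such an estimate holds was counted on some computed cases of the class; for further cases it may hold less often.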